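Notes to self on the ring-opening addition of a cyanocyclopropanol to ethylene.

On seeing the structures, the forecaster thought of an ene-like process run through a cyclic array of six atoms. The forecaster mistakenly pictured the ring bond of the cyclopropanol playing the part that an allylic bond to hydrogen would play in the ordinary version (the O-H bond plays that part, and the ring bond stands in for the ene's π bond). It reasoned that opening the small ring and making a carbonyl group should push the step forward. The forecaster argued that the cyano group would help the ring bond to break. Against that, the forecaster judged the plain alkene to be a poor partner, and it reasoned that making a carbon-carbon bond to it while moving a hydrogen onto carbon would cost a lot. The barrier guess would then come from that cost, trimmed by the two helping factors.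

For the geometry, the forecaster expected the ring bond to be stretched yet still partly there at the transition state, since it thought this bond should lengthen easily. The forecaster assumed that the hydrogen transfer would trail the ring opening, and it expected the hydrogen to sit closer to oxygen than to carbon. For the position of the transition state, the forecaster reasoned that the energy release should pull it toward the reactants, while it thought the poor alkene would demand real bond making. It concluded that the two pulls would balance.

Now the bookkeeping from the drawn structures. To fix names, partner A is `N#C[C:6]1([OH:4])C[CH2:3]1`, which bears H4, C3, O4 and C6, and partner B is `[CH2:7]=[CH2:9]`, which bears C7 and C9. The whole change is `N#C[C:6]1([OH:4])C[CH2:3]1.[CH2:7]=[CH2:9]>>N#C[C:6](C[CH2:3][CH2:9][CH3:7])=[O:4]`. H4 leaves the hydroxyl oxygen: O4-H4 breaks. C7-H4 forms at one end of the alkene, and C3-C9 forms at the other end. C3-C6 breaks, which opens the three-membered ring. C6-O4 rises to a double bond and C9-C7 drops to a single bond. The product is the open-chain acyl cyanide `CCCCC(=O)C#N`.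

Geometry next. The calculation gives lengths of 1.27 Å for C7-H4 and 2.39 Å for C3-C9 and 1.33 Å for O4-H4 and 1.88 Å for C3-C6 at the transition state. For reference, the ring bond starts from a C3-C6 distance of 1.52 Å at the reactant end of the path, and the new bond to hydrogen ends with a C7-H4 distance of 1.10 Å at the product end of the path.

A word on definitions before the bond orders: by bond order is meant the Wiberg bond order in the IAO basis, by charge the IAO charge, at B3LYP-D3(BJ)/def2-SVP. On the two forming bonds, the bond order of C7-H4 at the transition state, 0.53, is larger than that of C3-C9, 0.34. On the two breaking bonds, the bond order of O4-H4 at the transition state, 0.34, is smaller than that of C3-C6, 0.50. By these bond orders and the lengths above, the guess that the hydrogen transfer would trail the ring opening, with the hydrogen closer to oxygen, did not hold. For the overall picture, on average the four forming and breaking bonds stand at 48% of their change in bond order at the transition state, and the calculation gives a synchronicity of 0.89 at the transition state. As for the course of the path, along the path the bonds change in one stage. The saddle point has a single imaginary frequency of 1048i cm-1; in that mode, O4-H4 makes up 53% of the stretching of the four forming and breaking bonds in the imaginary mode, and C7-H4 makes up 43% of the stretching of the four forming and breaking bonds in the imaginary mode. On charge flow between the molecules, partner A has taken up 0.03 e of charge at the transition state.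

Energies now, with the convention stated once: barriers are counted from the complex of the two partners; unless something else is named they are given in electronic energy, in the gas phase, at ωB97M-V/def2-TZVP//B3LYP-D3(BJ)/def2-SVP. The calculation gives a 50.8 kcal/mol barrier in electronic energy above the complex of the two partners at ωB97M-V/def2-TZVP//B3LYP-D3(BJ)/def2-SVP in the gas phase. For the whole step it gives a reaction energy of -37.0 kcal/mol in electronic energy between the minima at the two ends of the path at ωB97M-V/def2-TZVP//B3LYP-D3(BJ)/def2-SVP in the gas phase.

Verdicts, item by item. On the barrier: the blind forecast of 38.0 kcal/mol for the barrier in electronic energy above the complex of the two partners at ωB97M-V/def2-TZVP//B3LYP-D3(BJ)/def2-SVP in the gas phase came out 12.8 kcal/mol too low. On the ring bond: the blind forecast of 2.05 Å for C3-C6 at the transition state came out 0.17 Å too long. On the bond to hydrogen: the forecast of 1.45 Å for C7-H4 came out 0.18 Å too long. On the position of the transition state: the blind forecast that the transition state would be central holds: this is a central transition state.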